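Let's start with the reaction as drawn, and keep the labels in view: `[CH:6]1=[CH:1][CH2:3][CH2:5]1>>[CH:6]([CH:1]=[CH2:3])=[CH2:5]`. Which groups sit on the reacting atoms, or next to them? Hydrogens, and nothing else. C3 and C5 are methylene groups, each with two hydrogens, while C1 and C6 carry one hydrogen apiece. You will find no alkyl group, no heteroatom and no formal charge on either side of the arrow. Every heavy atom in the drawing is a carbon, and all four of them take part in the change. As drawn, from left to right, this step is an electrocyclic ring opening of a cyclobutene.

Now let's walk round the reactant, `[CH:6]1=[CH:1][CH2:3][CH2:5]1`. Start at C6, which is joined to C1 by the double bond. From C1 you go by a single bond to C3, from C3 to C5, and from C5 back to C6. That makes a ring of four carbons holding one double bond. Swap C1 with C6 and C3 with C5 at the same time, and the connectivity stays as it was.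

What does the product look like? In `[CH:6]([CH:1]=[CH2:3])=[CH2:5]` the four carbons form an open chain, C3, C1, C6, C5 in that sequence, with two double bonds and a methylene group at each end. The swap of labels leaves this structure unchanged too.

Which bonds have to change between those two drawings? C3-C5 breaks, and that is the one bond lost outright. It is the bond that closed the ring, so its two carbons become the ends of the chain. No new bond joins two carbons that were unconnected in the reactant. The other changes lie in bonds that are already there. C3-C1 rises to a double bond. C6-C5 rises to a double bond as well. C1-C6 drops to a single bond. Count the hydrogens and you get six on each side, and none of them moves from one carbon to another.

Where, then, does the saddle point stand on the path between these two structures, and how does this step compare with others of its class?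

How far a bond has come means the share that it has made of its change in Wiberg bond order between the path's two ends; energies are electronic, at B3LYP-D3(BJ)/def2-SVP, in the gas phase, counted from the minimum at the reactant end of the path. This step's barrier is 35.2 kcal/mol and its reaction energy -8.9 kcal/mol. At the saddle point C3-C5 measures 2.14 Å (bond order 0.63). At the saddle point the breaking bond has come 41% of its way; its class, 210 steps computed alike, has a median of 45%, with eight of ten from 41% to 49%: this step lies at the lower edge of that span, within a point of its end. Up to a reaction energy of -9.5 kcal/mol, their median, these steps make up the more downhill half, with saddle points at a median of 46%; the other half at 43%: 3 points apart, the more downhill half the further along, but step by step no tie bears it out (a correlation of +0.08 between reaction energy and progress): in this class the two halves do not part clearly; this step is of the less downhill half. Its class beside two others computed alike, in the order of their median reaction energies; each gives that median and the median of how far the bonds have come at the saddle points: a 1,3-dipolar cycloaddition of a nitrile sulfide to an alkene, 410 steps: -33.6 kcal/mol, 27%; a [3,3]-sigmatropic rearrangement of an allylic imidate to an amide (the Overman type), 90 steps: -19.1 kcal/mol, 45%; this step's class, 210 steps: -9.5 kcal/mol, 45%. On a next step of this step's class allow for 4 points to either side of the class's median: eight of ten or more of its steps lie within that. At the more reliable ωB97M-V/def2-TZVP the median reaction energy for the 1,3-dipolar cycloaddition of a nitrile sulfide to an alkene would be about -44 kcal/mol in place of -33.6 kcal/mol.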